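In `CC(=O)/[CH:1]=[N+:5](/C)[O-:7].C[C:3]1=[CH:8]C1>>CC(=O)[C@H:1]1[N:5](C)[O:7][C@@:3]2(C)C[C@@H:8]12`, the nitrone carries an acetyl group and a hydrogen on C1, a methyl group on N5 and a formal negative charge on O7, with the formal positive charge on N5. The second molecule has a three-membered ring in which C3 and C8 are joined by the double bond and linked through a methylene carbon; C3 bears a methyl group and C8 a hydrogen. As drawn, from left to right, this step is a 1,3-dipolar cycloaddition of a nitrone to an alkene. The group on the reacting carbon of the ring sits under the dipole's middle atom, and the ring that holds the reacting double bond points away from that atom. Two bonds form: C1-C8 joins the acetyl-bearing carbon to the ring carbon with the hydrogen, and O7-C3 joins the oxygen to the ring carbon with the methyl group. C1-N5 drops to a single bond, and C8-C3 drops to a single bond. The new ring runs through C1, N5, O7, C3 and C8, and it shares C8-C3 with the three-membered ring. The product as drawn carries no formal charges and has stereocentres at C1, C3 and C8. All barriers rest on electronic energies from B3LYP-D3(BJ)/def2-SVP; nothing was optimised in a solvent model: the gas-phase geometries are kept, and the energy in such a model is computed on them as they are; each barrier stands above the separated molecules. This step's barrier stands at 5.1 kcal/mol in the gas phase and at 6.7 kcal/mol in a conductor-like polarizable continuum model of acetonitrile, a shift of +1.6 kcal/mol with the change of medium. In the class as counted, 489 steps, this change of medium moves the barrier by +3.0 kcal/mol in the median; +1.6 kcal/mol to +4.4 kcal/mol covers eight of ten steps; this step, itself not counted, lies at the lower edge of that span. When a further step of the class is taken up, the estimate of the barrier in the conductor-like model of acetonitrile is the value in the gas phase plus 3.0 kcal/mol, the margin being 1.4 kcal/mol, the span's greatest distance from the median; the margin is on the shift alone, not on how true the continuum model is. For the step at hand, 5.1 kcal/mol plus 3.0 kcal/mol gives 8.1 kcal/mol; in the conductor-like model of acetonitrile the calculation finds 6.7 kcal/mol, so that 1.4 kcal/mol lies between the two, inside the margin; with nothing added the gap would be 1.6 kcal/mol.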